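`[Pd+:2]<-1([CH2:3][CH2:5]c2cc(Nc3c(O)nc4nonc4n3)ccc2OC(F)(F)F)<-[P:1](CC[P:4]1(C)C)(C)C`

The organic partner is an aryl-bearing alkyl chain, held on Pd2 through its terminal carbon C3. The next carbon along, C5, carries H5 and the aryl ring, which has a trifluoromethoxy group beside the point of attachment and, further round, an amino link to a fused pair of nitrogen-containing rings with a hydroxy group. Here is the step: `[Pd+:2]<-1([CH2:3][CH2:5]c2cc(Nc3c(O)nc4nonc4n3)ccc2OC(F)(F)F)<-[P:1](CC[P:4]1(C)C)(C)C>>[PdH+:2]<-1<-2(<-[P:4](CC[P:1]1(C)C)(C)C)<-[CH2:3]=[CH:5]2c1c(OC(F)(F)F)ccc(c1)Nc1c(nc2c(non2)n1)O`

What happens here is a beta-hydride elimination at cationic palladium. As drawn, Pd2-H5 forms, and C5-H5 breaks; C5 joins Pd2 as part of the bound alkene. The origin of energies and structures is OrbMol v2, which is a neural network potential. At the start Pd2 carries bis(dimethylphosphino)ethane. Methyl groups fill the outer positions on P1 and P4. The drawing omits it, but at the start H5 and C5 are already held by Pd2, an agostic contact. The system is a cation with one charge, taken without a counterion. The amino link and the fused rings sit far from the metal and stay as drawn in both forms.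

Given a note on the starting form, the drawing and the kind of step, and no number, the forecaster judged the start to be far along the path already, with H5 leaning on the cationic metal, C5-H5 stretched and Pd2 in short contact with C5. It saw no need to open a coordination site, only a slide of H5 from C5 onto Pd2 within a compact ring, and it took that to mean a small barrier. It thought the rigid, electron-rich chelate would keep the square-plane geometry that suits this in-plane move, and that H5, held opposite P4, would stretch the Pd2-P4 bond as a hydride while the alkene took the site opposite P1. On C5 it weighed the aryl ring: the C5-H5 bond was a little weakened and the new alkene gained conjugation, yet the substituted alkene would hold the cation less tightly, and the neighbouring trifluoromethoxy group added crowding and pulled electrons away. It reckoned the lost agostic hold and metal-alkyl bond to be roughly repaid by the metal-hydride bond and the alkene, which left the end slightly uphill. It pictured a late saddle point on a flat surface, with Pd2-H5 almost a full hydride bond and C5-H5 largely broken but still in contact.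

Now the calculation. OrbMol v2 imitates ωB97M-V/def2-TZVPD, and a small network taught at that level on like steps corrected the electronic energies. The labels below are those of the drawing, and each figure belongs to this single step. The scale is gas-phase electronic energy, from the starting form. The slide of H5 takes a climb of 5.1 kcal/mol to the saddle point. The barrier belongs to one initial conformer. For the barrier the forecast came to 4.5 kcal/mol, 0.6 kcal/mol too low. The end lies 1.7 kcal/mol above the start. The guess for end minus start, 2.5 kcal/mol, ended up 0.8 kcal/mol too high.

Start with the moving hydrogen. C5-H5 is 1.18 Å at the start and 1.69 Å at the transition state. On C5-H5 at the transition state the forecaster said 1.50 Å, which is 0.19 Å too short. Pd2-H5 is 1.60 Å in the transition state and 1.58 Å at the end. On Pd2-H5 in the transition state the forecaster said 1.62 Å, which is 0.02 Å too long.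

Now the carbons of the chain. Pd2-C5 is 2.36 Å at the start and 2.27 Å in the transition structure. Pd2-C3 goes from 2.03 Å at the start to 2.14 Å in the transition structure and to 2.28 Å at the end. At the start C3-C5 is 1.50 Å, at the saddle point 1.41 Å, at the end 1.37 Å.

Then the phosphorus atoms that hold the chelate on the metal. Pd2-P1 goes from 2.36 Å at the start to 2.29 Å in the transition state and to 2.24 Å at the end. Pd2-P4 is 2.24 Å at the start, 2.31 Å in the transition structure and 2.35 Å at the end. The angle P1-Pd2-H5 goes from 93° at the saddle to 79° at the end. On Pd2, C3 lies opposite P1 at the start and the former H5 opposite P4 at the end, and no rearranged form was calculated.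

A pair of notes to finish. Zero-point energy is left out of the electronic energies, while a hydrogen moves in this step. The other steps of the cycle were not computed.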